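`CC(=O)OC[C@@:4]1([Se@:3](C)=[O:5])CCC[CH2:1]1`

I start with the left side. C4 is a ring carbon with two substituents. One is Se3, which carries a methyl group and O5. The other is a methylene arm that ends in the ester group. C1 is the ring carbon next to C4, and H1 is bonded to C1. The carbocycle has five ring atoms.

Now I write the step down: `CC(=O)OC[C@@:4]1([Se@:3](C)=[O:5])CCC[CH2:1]1>>CC(=O)OC[C:4]1=[CH:1]CCC1.C[Se:3][OH:5]`. I read across. On the right, C4 still holds the ester arm, Se3 is gone from it, and the former H1 stands on O5. I list the changes. H1-O5 forms. H1-C1 breaks. C4-Se3 breaks. C1-C4 rises to a double bond. Se3-O5 drops to a single bond. As drawn, from left to right, this step is a selenoxide syn elimination.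

That settles the structures. Now the geometries. The calculation optimised the saddle point and the minima on both sides at B3LYP-D3(BJ)/def2-SVP in gas phase. Every other level I use here is a single point on those geometries. Three things are open. How high is the barrier? How far does that number differ from level to level? What does the reaction energy come to on each level? Unless something else is named, an energy here is an electronic energy at B3LYP-D3(BJ)/def2-SVP in the gas phase and a barrier is counted from the reactant at its lowest located minimum.

I take the shifts first, each against the level of the geometries. I begin with B3LYP/6-31G(d). Set against B3LYP-D3(BJ)/def2-SVP, B3LYP/6-31G(d)//B3LYP-D3(BJ)/def2-SVP raises the barrier, counted from the reactant at its lowest located minimum, by 1.6 kcal/mol; both barriers are in electronic energy in the gas phase. Next on my list is PBE0-D3(BJ)/def2-SVP, which has the basis set of the geometries. Set against B3LYP-D3(BJ)/def2-SVP, PBE0-D3(BJ)/def2-SVP//B3LYP-D3(BJ)/def2-SVP raises the barrier, counted from the reactant at its lowest located minimum, by 1.7 kcal/mol; both barriers are in electronic energy in the gas phase. Two levels remain, and they share a basis set. I take M06-2X/def2-TZVP now. Set against B3LYP-D3(BJ)/def2-SVP, M06-2X/def2-TZVP//B3LYP-D3(BJ)/def2-SVP raises the barrier, counted from the reactant at its lowest located minimum, by 7.8 kcal/mol; both barriers are in electronic energy in the gas phase. I end the shifts with ωB97M-V/def2-TZVP. Set against B3LYP-D3(BJ)/def2-SVP, ωB97M-V/def2-TZVP//B3LYP-D3(BJ)/def2-SVP raises the barrier, counted from the reactant at its lowest located minimum, by 8.5 kcal/mol; both barriers are in electronic energy in the gas phase.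

Now the barriers themselves, in the same order of levels. My starting value is a 14.7 kcal/mol barrier in electronic energy above the reactant at its lowest located minimum at B3LYP-D3(BJ)/def2-SVP in the gas phase. The first single point carries a 16.3 kcal/mol barrier in electronic energy above the reactant at its lowest located minimum at B3LYP/6-31G(d)//B3LYP-D3(BJ)/def2-SVP in the gas phase. The next one carries a 16.4 kcal/mol barrier in electronic energy above the reactant at its lowest located minimum at PBE0-D3(BJ)/def2-SVP//B3LYP-D3(BJ)/def2-SVP in the gas phase. Then I write down a 22.5 kcal/mol barrier in electronic energy above the reactant at its lowest located minimum at M06-2X/def2-TZVP//B3LYP-D3(BJ)/def2-SVP in the gas phase. The list closes with a 23.2 kcal/mol barrier in electronic energy above the reactant at its lowest located minimum at ωB97M-V/def2-TZVP//B3LYP-D3(BJ)/def2-SVP in the gas phase.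

That leaves my third question, and I keep the same order. The calculation gives a 3.4 kcal/mol reaction energy in electronic energy between the separate, relaxed molecules of the two sides at B3LYP-D3(BJ)/def2-SVP in the gas phase. I note next a -5.5 kcal/mol reaction energy in electronic energy between the separate, relaxed molecules of the two sides at B3LYP/6-31G(d)//B3LYP-D3(BJ)/def2-SVP in the gas phase. Then I have a 6.6 kcal/mol reaction energy in electronic energy between the separate, relaxed molecules of the two sides at PBE0-D3(BJ)/def2-SVP//B3LYP-D3(BJ)/def2-SVP in the gas phase. The fourth entry is a 1.3 kcal/mol reaction energy in electronic energy between the separate, relaxed molecules of the two sides at M06-2X/def2-TZVP//B3LYP-D3(BJ)/def2-SVP in the gas phase. My last entry is a 2.4 kcal/mol reaction energy in electronic energy between the separate, relaxed molecules of the two sides at ωB97M-V/def2-TZVP//B3LYP-D3(BJ)/def2-SVP in the gas phase.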